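`[CH:1]#[N+:4][CH2-:5].C[C:9](C)=[CH:3]C=O>>C[C:9]1(C)[CH2:5][N:4]=[CH:1][C@H:3]1C=O`

`[CH:1]#[N+:4][CH2-:5].CC(=O)O[CH:3]=[C:9](C)C>>CC(=O)O[C@H:3]1[CH:1]=[N:4][CH2:5][C:9]1(C)C`

As drawn, from left to right, either reaction is a 1,3-dipolar cycloaddition of a nitrile ylide to an alkene.

The same nitrile ylide enters both reactions. Its C1 bears one hydrogen and is the carbon end of a triple bond to N4, which carries the formal positive charge; N4 is also bonded to C5, a methylene end with the formal negative charge. The alkene in the formyl member and in the acetoxy member has the double bond C3-C9, where C9 bears two methyl groups and C3 bears one hydrogen and one further group. In each reaction two bonds form, C1-C3 and C5-C9, and no bond breaks as drawn. C3-C9 drops to a single bond, and the triple bond of the ylide appears in the product as a carbon-nitrogen double bond. The one group that is changed stands on C3, an atom that gains a bond: a formyl group in the formyl member, attached through its carbon, and an acetoxy group in the acetoxy member, attached through its ether oxygen. Each product is a five-membered ring holding one nitrogen atom. That ring runs from C9 through C5, N4 and C1 to C3 and back to C9, with the varied group still on C3 and the two methyl groups on C9.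

The two barriers have one kind of zero: the separated molecules; the numbers compared are electronic energies in the gas phase; each structure is the one optimised at B3LYP-D3(BJ)/def2-SVP, whatever the level of its energy; gaps of 1.0 kcal/mol or less are left uncalled.

The formyl member's barrier stands at 5.8 kcal/mol and the acetoxy member's at 11.8 kcal/mol at M06-2X/def2-TZVP: the formyl member has the lower one, by 6.0 kcal/mol.

At ωB97M-V/def2-TZVP, the formyl member has a barrier of 5.9 kcal/mol and the acetoxy member one of 11.5 kcal/mol: the two lie 5.6 kcal/mol apart, and the formyl member has the lower barrier.

The formyl member's barrier moves by +0.1 kcal/mol from M06-2X/def2-TZVP to ωB97M-V/def2-TZVP, the acetoxy member's by -0.3 kcal/mol; the gap between the two, counted as the acetoxy member's barrier less the formyl member's, changes from +6.0 kcal/mol to +5.6 kcal/mol, by 0.4 kcal/mol.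

Over 72 counted pairs, made of 93 reactions of this class, 0.3 kcal/mol is the median size of a barrier's move and 0.2 kcal/mol that of a gap's; eight of ten gaps move by 0.4 kcal/mol or less; among the 62 pairs with a called gap at M06-2X/def2-TZVP the order is the same at ωB97M-V/def2-TZVP for 59, the other way round for none and too close to call for 3; the count holds this pair too.

Turning to a further pair of the class, the estimate of the gap at ωB97M-V/def2-TZVP is the gap at M06-2X/def2-TZVP, to within 0.4 kcal/mol in eight cases of ten; the barriers themselves move somewhat further: 0.3 kcal/mol in the median against 0.2 kcal/mol, less than twice as far; how true either level is lies outside these numbers.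

Worked on this pair: a move of 0.4 kcal/mol, within the 0.4 kcal/mol that eight of ten keep; the order of the two holds, with the formyl member the lower at M06-2X/def2-TZVP as at ωB97M-V/def2-TZVP.

How often such an estimate holds was counted on some computed cases of the class; for further cases it may hold less often.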